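`FC(F)[CH2:4][OH:5].C[C:8](C)=[N:2]c1cccc(F)c1`

In the alcohol, C4 bears the hydroxyl oxygen O5, the hydrogen H4 and a difluoromethyl group; in the imine, C8 bears two methyl groups and a double bond to N2, and N2 carries a phenyl ring with one fluorine on it. The reaction as drawn is `FC(F)[CH2:4][OH:5].C[C:8](C)=[N:2]c1cccc(F)c1>>FC(F)[CH:4]=[O:5].C[CH:8](C)[NH:2]c1cccc(F)c1`. As drawn, from left to right, this step is an uncatalysed transfer of two hydrogens from an alcohol to an imine. H4-C8 and H5-N2 form, and H4-C4 and O5-H5 break. C4-O5 rises to a double bond and C8-N2 drops to a single bond.

The forecaster pictured the two hydrogens moving in a coupled way through a cyclic transition state. The forecaster reasoned that with no metal to polarise the imine the carbon-hydrogen bond of the alcohol would have to stretch a long way before the carbon-oxygen double bond developed. It thought the difluoromethyl group next to C4 would make the departing hydrogen less willing to leave. It reasoned that the aryl ring would make N2 a weaker proton acceptor. The two methyl groups on C8 should also hamper the approach of H4. The forecaster expected each of these effects to add to the barrier. For the balance of the step, the forecaster reasoned that oxidising the alcohol to the aldehyde would cost energy and that the difluoromethyl group would add to that cost. It expected the reduction of the imine to pay back a comparable amount. It concluded that the two contributions would nearly cancel and leave a slightly endothermic balance.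

To put numbers on the step, here the level is ωB97M-V/def2-TZVP//B3LYP-D3(BJ)/def2-SVP in the gas phase, energies are told in electronic energy and a barrier is measured from the separated molecules, save where something else is named. The calculation arrives at a barrier that comes to 29.0 kcal/mol in electronic energy above the separated molecules at ωB97M-V/def2-TZVP//B3LYP-D3(BJ)/def2-SVP in the gas phase. The blind forecast of 42.0 kcal/mol for the barrier in electronic energy above the separated molecules at ωB97M-V/def2-TZVP//B3LYP-D3(BJ)/def2-SVP in the gas phase proved 13.0 kcal/mol too high.

The separated molecules are one place to start the count. The two partners also settle into a minimum of their own ahead of the saddle point, and from there the climb is a barrier that comes to 38.3 kcal/mol in electronic energy above the complex of the two partners at ωB97M-V/def2-TZVP//B3LYP-D3(BJ)/def2-SVP in the gas phase. The distance between these two zeros depends on the method as well. Counted from the complex of the two partners the barrier in electronic energy at B3LYP-D3(BJ)/def2-SVP in the gas phase is 14.7 kcal/mol higher than counted from the separated molecules. The depth of the complex is no sharp number here: in a double-zeta basis close partners borrow each other's basis functions, and that lowers both the complex and the transition state by a few kcal/mol against the separated molecules.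

The next question concerns the method, with the geometries left as they are. Over the levels at hand, the barrier in electronic energy above the separated molecules in the gas phase, always with the saddle point and the minima on both sides as optimised at B3LYP-D3(BJ)/def2-SVP, comes to 16.5 kcal/mol at B3LYP-D3(BJ)/def2-SVP, 25.3 kcal/mol at M06-2X/6-31G(d), 26.3 kcal/mol at ωB97X-D/6-311+G(d,p), 27.4 kcal/mol at ωB97X-D/def2-TZVP and 29.0 kcal/mol at ωB97M-V/def2-TZVP. Set against the level of the geometries, from B3LYP-D3(BJ)/def2-SVP to M06-2X/6-31G(d)//B3LYP-D3(BJ)/def2-SVP the barrier, counted from the separated molecules, rises by 8.8 kcal/mol; both barriers are in electronic energy in the gas phase. With the first of the two range-separated entries, from B3LYP-D3(BJ)/def2-SVP to ωB97X-D/6-311+G(d,p)//B3LYP-D3(BJ)/def2-SVP the barrier, counted from the separated molecules, rises by 9.8 kcal/mol; both barriers are in electronic energy in the gas phase. The last shift on hand is this one: from B3LYP-D3(BJ)/def2-SVP to ωB97X-D/def2-TZVP//B3LYP-D3(BJ)/def2-SVP the barrier, counted from the separated molecules, rises by 10.9 kcal/mol; both barriers are in electronic energy in the gas phase.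

Where does the step lead? The path closes with a reaction energy that comes to 13.2 kcal/mol in electronic energy between the minima at the two ends of the path at ωB97M-V/def2-TZVP//B3LYP-D3(BJ)/def2-SVP in the gas phase. Beside it stands a reaction energy that comes to 13.5 kcal/mol in electronic energy between the minima at the two ends of the path at B3LYP-D3(BJ)/def2-SVP in the gas phase. The step also has a reaction energy that comes to 3.0 kcal/mol in electronic energy between the separate, relaxed molecules of the two sides at ωB97M-V/def2-TZVP//B3LYP-D3(BJ)/def2-SVP in the gas phase. The blind forecast of 2.0 kcal/mol for the reaction energy in electronic energy between the separate, relaxed molecules of the two sides at ωB97M-V/def2-TZVP//B3LYP-D3(BJ)/def2-SVP in the gas phase proved 1.0 kcal/mol too low, which counts as a hit.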